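Question: which bonds must be made and broken in `FC(F)C[C:4](CC(F)F)=[O+:3][O-:8].C[OH:5]>>C[O:5][C:4](CC(F)F)(CC(F)F)[O:3][OH:8]`, and what stands on each side?

The step drawn here, read from left to right, is an addition of the O-H bond of a single water or alcohol molecule across a carbonyl oxide, computed in the gas phase.

Answer: two bonds form, C4-O5 and O8-H5, one breaks, O5-H5, and C4-O3 drops to a single bond. The left side holds two molecules. The carbonyl oxide `[O-:8][O+:3]=[C:4](CC(F)F)CC(F)F` is built around a three-atom chain of C4, O3 and O8, with a double bond from C4 to O3 and a single bond from O3 to O8. The formal charges lie on the oxygens: plus on O3, minus on O8. C4, the carbon of that chain, carries two identical difluoroethyl groups, each attached through its methylene end and ending in a carbon with two fluorines. The alcohol `C[OH:5]` is methanol, whose O5 carries a methyl group and H5. The right side holds a single neutral molecule, `C[O:5][C:4](CC(F)F)(CC(F)F)[O:3][OH:8]`, with no formal charge on any atom. C4 is there a saturated carbon with four single bonds, two of them to oxygen: O5 of the methoxy group and O3 of the peroxide chain. O8 ends that chain as a hydroperoxide group, with the former H5 as its hydrogen.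

In this class two molecules become one; geometries, harmonic frequencies and energies are all computed at B3LYP-D3(BJ)/def2-SVP in the gas phase; both reaction energies are differences between the separate, relaxed molecules of the two sides, product side less reactant side. This step's reaction energy is -46.4 kcal/mol in electronic energy and -43.1 kcal/mol with zero-point energy: a correction of +3.3 kcal/mol. Every vibration keeps some energy even at absolute zero, its zero-point energy; two molecules end as one, so free motion has turned into further vibrations, and the product side holds more zero-point energy. Leaving the class aside and counting all 22,029 computed steps in which two molecules become one, none larger than 28 non-hydrogen atoms, around a median of +4.5 kcal/mol, four in five of the corrections lie from +3.4 kcal/mol to +5.6 kcal/mol; for a similar step of a class not counted here: add 4.5 kcal/mol to its electronic reaction energy; margin 1.1 kcal/mol. That count is mostly of cycloadditions, though, and a whole class of any kind can lie outside its margin. In this one class 95 steps are counted: median correction +3.7 kcal/mol, four fifths of them between +2.9 kcal/mol and +4.9 kcal/mol; this step's own correction lies inside that range. The reaction energy with zero-point energy of a further step of this class is estimated by its electronic reaction energy plus 3.7 kcal/mol, the margin being 1.2 kcal/mol, as far as that range reaches from the median; what the margin covers is the correction's spread, not the error of a reaction energy. On this step, by the count of molecules alone, -46.4 kcal/mol plus 4.5 kcal/mol gives -41.9 kcal/mol, 1.2 kcal/mol from the computed -43.1 kcal/mol: outside the count's margin of 1.1 kcal/mol. By the class's rule the estimate is -46.4 kcal/mol plus 3.7 kcal/mol, or -42.7 kcal/mol: a gap of 0.4 kcal/mol to the computed -43.1 kcal/mol, inside that rule's margin of 1.2 kcal/mol; the nearer estimate is the class's.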